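`C[Si](C)(C)C[C:8]1=[CH:3][CH2:1][O:2][S@@:5](=O)[CH2:7]1`

Trust only what is drawn. The reactant is a six-membered ring with one carbon-carbon double bond. Its sulfur, S5, carries an exocyclic oxygen and is joined to O2 and to the methylene carbon C7. O2 is bonded in turn to a second methylene carbon, C1. C1 is bonded to C3, which bears one hydrogen and shares the double bond with C8. C8 closes the ring through C7 and bears the trimethylsilylmethyl group, whose silicon stands one carbon away from the ring and holds three methyl groups.

The step as drawn is `C[Si](C)(C)C[C:8]1=[CH:3][CH2:1][O:2][S@@:5](=O)[CH2:7]1>>C[Si](C)(C)C[C:8]([CH:3]=[CH2:1])=[CH2:7].O=[S:5]=[O:2]`. The step drawn here, read from left to right, is a retro-hetero-Diels-Alder loss of sulfur dioxide from a sultine to a diene.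

Two bonds break, C7-S5 and C1-O2. C8-C3 drops to a single bond. C7-C8 rises to a double bond, and so does C3-C1. O2-S5 rises to a double bond, and the sulfur keeps its exocyclic oxygen. In the diene, C7 and C1 are the two methylene ends of a chain of four carbons, and the trimethylsilylmethyl group remains on C8. At the transition state the reacting atoms form a ring of six atoms, and the shape is endo.

Any figure needs its terms stated. The level is B3LYP-D3(BJ)/def2-SVP in the gas phase and the energies are given in electronic energy, unless something else is named; a barrier is counted from the minimum at the reactant end of the path. Charges are IAO charges and bond orders are Wiberg bond orders in the IAO basis. The path has a single stage.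

Where, then, does the transition state lie? The transition state comes at 47% of the stretch of the path in which the bonds change. What do C7-S5 and C1-O2 look like at that point? At 47% of the stretch of the path in which the bonds change the electronic energy at B3LYP-D3(BJ)/def2-SVP in the gas phase is 19.5 kcal/mol above the minimum at the reactant end of the path, with C7-S5 at 2.20 Å (bond order 0.47), C1-O2 at 2.03 Å (0.35).

How high is the barrier at each of the two levels? The calculation gives a barrier of 19.5 kcal/mol in electronic energy above the minimum at the reactant end of the path at B3LYP-D3(BJ)/def2-SVP in the gas phase. Beside it stands a barrier of 23.6 kcal/mol in electronic energy above the minimum at the reactant end of the path at ωB97M-V/def2-TZVP//B3LYP-D3(BJ)/def2-SVP in the gas phase.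

How far have the bond changes come at the saddle point? Judged by how far the bond changes have come at the transition state, 57% on average (under 40% early, over 60% late), the transition state is central; the per cent of the stretch says where it lies on the way, which is another measure.

Beyond the transition state, how much is left of C7-S5 and C1-O2? At 96% of the stretch of the path in which the bonds change the electronic energy at B3LYP-D3(BJ)/def2-SVP in the gas phase is 12.3 kcal/mol above the minimum at the reactant end of the path, with C7-S5 at 2.63 Å (bond order 0.15), C1-O2 at 2.61 Å (0.06). The step as a whole comes to a reaction energy of 10.7 kcal/mol in electronic energy between the minima at the two ends of the path at B3LYP-D3(BJ)/def2-SVP in the gas phase.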